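`O=C(N(C[CH:2]=[CH2:7])c1[c:4]c(c(cc1C)N1C[C@@H](CCC1)Nc1ncc(c(-c2c3ccccc3[nH]c2)n1)Cl)OC)/C=C/C`

Two labelled bonds carry this step, C2-C4 and C7-C2, in `O=C(N(C[CH:2]=[CH2:7])c1[c:4]c(c(cc1C)N1C[C@@H](CCC1)Nc1ncc(c(-c2c3ccccc3[nH]c2)n1)Cl)OC)/C=C/C>>n1c(N[C@H]2CN(c3cc(c4N(C[C@H:2]([c:4]4c3OC)[CH2:7])C(/C=C/C)=O)C)CCC2)ncc(c1-c1c2c(cccc2)[nH]c1)Cl`. C2-C4 forms. C7-C2 becomes a single bond, and C2 and C7 stay joined in the product. As drawn, the step is an attack of an aryl radical on an allyl group that makes a five-membered ring.

Now the groups around those atoms. C4 is the ring carbon with the unpaired electron in the reactant. On one side it has the ring carbon bearing the methoxy group, and on the other the ring carbon bearing the amide nitrogen. That nitrogen holds the allyl group, whose inner methylene joins it to C2, with C7 as the terminal methylene. The same nitrogen also carries a butenoyl group. In the product C2 sits in the new ring, and C7 hangs off it as a methylene radical.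

How close are C2 and C4 at the saddle point, and how long is C7-C2 there? The transition state shows C2-C4 measuring 2.25 Å at the transition state. Set beside that stands C2-C4 measuring 1.52 Å at the product end. The other bond shows C7-C2 at 1.32 Å at the path's reactant end, C7-C2 measuring 1.35 Å in the transition structure and C7-C2 measuring 1.48 Å at the product end.

How high is the climb, and where does the step finish? A neural network potential named OrbMol v2 gave both geometries and energies. For the energies, the zero is the minimum on the reactant side, with gas-phase electronic energy. The calculation gives a 5.4 kcal/mol barrier. The balance of the whole step is a -28.8 kcal/mol reaction energy, from one end of the path to the other. A single starting conformer lies behind the barrier. The potential imitates ωB97M-V with def2-TZVPD.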